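Bonds to settle in `CC(C)C[C:4](=[O:5])[Si:1](C)(C)C>>CC(C)C[C:4][O:5][Si:1](C)(C)C`: Si1-O5 forms and Si1-C4 breaks. C4-O5 drops to a single bond. On the right-hand side C4 has two neighbours, the methylene carbon of the chain and O5, and silicon carries its three methyl groups across from C4 to O5. The step drawn here, read from left to right, is a 1,2-shift of silicon from carbon to oxygen in an acylsilane.

Note for later: the saddle point and the minima on both sides were optimised at B3LYP-D3(BJ)/def2-SVP in the gas phase, and every other level is a single point on those geometries. What I want from this step: how high is the barrier at that level, how far does the number differ at each of the four other levels, and what becomes of the reaction energy across the same set? Convention for everything below: barriers are counted from the reactant at its lowest located minimum; unless something else is named they are given in electronic energy, in the gas phase, at B3LYP-D3(BJ)/def2-SVP.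

Shifts go down in my notes ahead of the barriers themselves. Three of the other levels share one basis set, and I take those in turn; the fourth has a basis set of its own. To begin, going from B3LYP-D3(BJ)/def2-SVP to B3LYP/6-31G(d)//B3LYP-D3(BJ)/def2-SVP, in electronic energy in the gas phase, lowers the barrier, counted from the reactant at its lowest located minimum, by 2.7 kcal/mol (this shift includes the effect of dropping the dispersion correction). With the dispersion term kept in place, going from B3LYP-D3(BJ)/def2-SVP to B3LYP-D3(BJ)/6-31G(d)//B3LYP-D3(BJ)/def2-SVP, in electronic energy in the gas phase, lowers the barrier, counted from the reactant at its lowest located minimum, by 2.1 kcal/mol. For the other functional in the set, going from B3LYP-D3(BJ)/def2-SVP to M06-2X/6-31G(d)//B3LYP-D3(BJ)/def2-SVP, in electronic energy in the gas phase, lowers the barrier, counted from the reactant at its lowest located minimum, by 4.4 kcal/mol. In the remaining case, the same functional on its other basis set, going from B3LYP-D3(BJ)/def2-SVP to M06-2X/6-311+G(d,p)//B3LYP-D3(BJ)/def2-SVP, in electronic energy in the gas phase, lowers the barrier, counted from the reactant at its lowest located minimum, by 2.9 kcal/mol.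

Now the barriers, in the same sequence. The calculation opens this set with a barrier in electronic energy above the reactant at its lowest located minimum at B3LYP-D3(BJ)/def2-SVP in the gas phase that comes to 37.0 kcal/mol. The first single point yields a barrier in electronic energy above the reactant at its lowest located minimum at B3LYP/6-31G(d)//B3LYP-D3(BJ)/def2-SVP in the gas phase that comes to 34.3 kcal/mol. Its partner shows a barrier in electronic energy above the reactant at its lowest located minimum at B3LYP-D3(BJ)/6-31G(d)//B3LYP-D3(BJ)/def2-SVP in the gas phase that comes to 34.9 kcal/mol. The third single point comes out with a barrier in electronic energy above the reactant at its lowest located minimum at M06-2X/6-31G(d)//B3LYP-D3(BJ)/def2-SVP in the gas phase that comes to 32.6 kcal/mol. The fourth one brings a barrier in electronic energy above the reactant at its lowest located minimum at M06-2X/6-311+G(d,p)//B3LYP-D3(BJ)/def2-SVP in the gas phase that comes to 34.1 kcal/mol.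

The two ends of the step remain, the acylsilane `CC(C)CC(=O)[Si](C)(C)C` and the product `CC(C)C[C]O[Si](C)(C)C`. The starting figure is a 30.2 kcal/mol reaction energy in electronic energy between the separate, relaxed molecules of the two sides at B3LYP-D3(BJ)/def2-SVP in the gas phase. The first single point carries a 28.0 kcal/mol reaction energy in electronic energy between the separate, relaxed molecules of the two sides at B3LYP/6-31G(d)//B3LYP-D3(BJ)/def2-SVP in the gas phase. Its partner comes with a 29.9 kcal/mol reaction energy in electronic energy between the separate, relaxed molecules of the two sides at B3LYP-D3(BJ)/6-31G(d)//B3LYP-D3(BJ)/def2-SVP in the gas phase. Computed on the third single point, the step has a 27.1 kcal/mol reaction energy in electronic energy between the separate, relaxed molecules of the two sides at M06-2X/6-31G(d)//B3LYP-D3(BJ)/def2-SVP in the gas phase. The fourth one closes my notes with a 26.4 kcal/mol reaction energy in electronic energy between the separate, relaxed molecules of the two sides at M06-2X/6-311+G(d,p)//B3LYP-D3(BJ)/def2-SVP in the gas phase.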